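The bonds to be made and broken can be read off the reaction as drawn, `C[C@@H:9]1[C:3](=O)[CH:6]=[C:7]1C1CCCC1>>C/[CH:9]=[C:7](\C1CCCC1)[CH:6]=[C:3]=O`: C3-C9 breaks, and no bond forms between atoms that were apart. The reactant holds a four-membered ring of C3, C6, C7 and C9. C3 carries the carbonyl oxygen, C6 and C7 share the ring double bond, C7 bears the cyclopentyl group, and C9 bears the methyl group and a hydrogen as a stereocentre. With C3-C9 gone, the ring is open and the chain runs from C9 through C7 and C6 to C3 and on to the oxygen. The bonds along this chain change as well in the drawing. C3-C6 rises to a double bond. C7-C9 rises to a double bond. C6-C7 drops to a single bond. C3 ends up doubly bonded on both sides, to C6 and to the oxygen, and C9 is no longer a stereocentre. The step drawn here, read from left to right, is an electrocyclic ring opening of a cyclobutenone to a vinylketene.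

The saddle point of this step and the minima on both sides were optimised at B3LYP-D3(BJ)/def2-SVP in the gas phase; the other two levels, M06-2X/6-311+G(d,p) and ωB97X-D/6-311+G(d,p), are single points on those geometries. How high is the barrier to opening the ring at each of these levels? How do the two ends of the path stand to each other? And how far does each single point lie from the level of the geometries?

Unless something else is named, an energy here is an electronic energy at B3LYP-D3(BJ)/def2-SVP in the gas phase, and a barrier is counted from the reactant at its lowest located minimum. The opening of the ring takes a 25.6 kcal/mol barrier at B3LYP-D3(BJ)/def2-SVP in the gas phase, in electronic energy, above the reactant at its lowest located minimum. A single point on the same saddle point and minima brings a 28.0 kcal/mol barrier at M06-2X/6-311+G(d,p)//B3LYP-D3(BJ)/def2-SVP in the gas phase, in electronic energy, above the reactant at its lowest located minimum. The other single point gives a 29.8 kcal/mol barrier at ωB97X-D/6-311+G(d,p)//B3LYP-D3(BJ)/def2-SVP in the gas phase, in electronic energy, above the reactant at its lowest located minimum.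

Now the two ends of the path, the closed ring and the open chain. The level of the geometries yields a reaction energy of -0.9 kcal/mol at B3LYP-D3(BJ)/def2-SVP in the gas phase, in electronic energy, between the reactant and the product, each at its lowest located minimum. The first single point brings a reaction energy of 0.5 kcal/mol at M06-2X/6-311+G(d,p)//B3LYP-D3(BJ)/def2-SVP in the gas phase, in electronic energy, between the reactant and the product, each at its lowest located minimum. The second comes out at a reaction energy of 3.8 kcal/mol at ωB97X-D/6-311+G(d,p)//B3LYP-D3(BJ)/def2-SVP in the gas phase, in electronic energy, between the reactant and the product, each at its lowest located minimum.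

Each single point can now be set against the level of the geometries, in the same sequence. Going from B3LYP-D3(BJ)/def2-SVP to M06-2X/6-311+G(d,p)//B3LYP-D3(BJ)/def2-SVP, in electronic energy in the gas phase, raises the barrier, counted from the reactant at its lowest located minimum, by 2.4 kcal/mol. For the second single point, going from B3LYP-D3(BJ)/def2-SVP to ωB97X-D/6-311+G(d,p)//B3LYP-D3(BJ)/def2-SVP, in electronic energy in the gas phase, raises the barrier, counted from the reactant at its lowest located minimum, by 4.2 kcal/mol.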